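Let us put the step on the board and read it before we touch any energy: `[N-:2]=[N+:4]=[O:1].CC(=O)c1ccc([C:7]#[C:6]C)cc1>>CC(=O)c1ccc(-[c:7]2[n:2][n:4][o:1][c:6]2C)cc1`. On the triple bond, C6 carries a methyl group and C7 carries the benzene ring, and that ring bears an acetyl group at the position opposite C7. The two ends of the triple bond therefore have different neighbours. In the other partner, N4 stands in the middle, with O1 at one end and N2 at the other.

The step drawn here, read from left to right, is a 1,3-dipolar cycloaddition of nitrous oxide to an alkyne.

Two bonds form, O1-C6 and N2-C7. In the product, O1, N4, N2, C7 and C6 make up a five-membered ring, with the methyl group on C6 and the benzene ring on C7. O1-N4 drops to a single bond, and C6-C7 drops from a triple to a double bond. At the saddle point between the two ends of the path, the reacting atoms form a ring of five atoms.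

That saddle point and the minima on both sides are optimised at B3LYP-D3(BJ)/def2-SVP. The other two levels on our board, M06-2X/def2-TZVP and ωB97X-D/6-311+G(d,p), are single points on those same structures. What does each of these two levels do to the barrier, and by how much? How high does the barrier stand at each level? And what does the reaction energy come to, level by level?

One convention goes on the board before any number: what follows is electronic energy at B3LYP-D3(BJ)/def2-SVP in the gas phase, with each barrier counted from the complex of the two partners, wherever nothing else is named.

We take the shifts ahead of the barriers. Set against B3LYP-D3(BJ)/def2-SVP, M06-2X/def2-TZVP//B3LYP-D3(BJ)/def2-SVP raises the barrier, counted from the complex of the two partners, by 7.0 kcal/mol; both barriers are in electronic energy in the gas phase. The second shift goes beside it on the board. Set against B3LYP-D3(BJ)/def2-SVP, ωB97X-D/6-311+G(d,p)//B3LYP-D3(BJ)/def2-SVP raises the barrier, counted from the complex of the two partners, by 4.5 kcal/mol; both barriers are in electronic energy in the gas phase.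

With the shifts written down, we turn to the barriers themselves. Level after level on the same structures (the saddle point and the minima on both sides, from B3LYP-D3(BJ)/def2-SVP), the barrier in electronic energy above the complex of the two partners in the gas phase reads 29.2 kcal/mol at B3LYP-D3(BJ)/def2-SVP, 36.2 kcal/mol at M06-2X/def2-TZVP and 33.7 kcal/mol at ωB97X-D/6-311+G(d,p).

Now the energy of the whole step, taking the levels in the same order. We start with a reaction energy of -39.8 kcal/mol in electronic energy between the minima at the two ends of the path at B3LYP-D3(BJ)/def2-SVP in the gas phase. Beside it on the board goes a reaction energy of -39.1 kcal/mol in electronic energy between the minima at the two ends of the path at M06-2X/def2-TZVP//B3LYP-D3(BJ)/def2-SVP in the gas phase. The last entry is a reaction energy of -41.2 kcal/mol in electronic energy between the minima at the two ends of the path at ωB97X-D/6-311+G(d,p)//B3LYP-D3(BJ)/def2-SVP in the gas phase.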